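`[c:2]1([O:4]CC)cc(S(=O)(=O)CC)c[cH:7][c:8]1-[c:10]1[cH:9]c(cc[c:1]1[F:6])-c1cnnc2n(CC)cnc12`

The part that moves is the bond C8-C10 between the two benzene rings of this molecule: `[c:2]1([O:4]CC)cc(S(=O)(=O)CC)c[cH:7][c:8]1-[c:10]1[cH:9]c(cc[c:1]1[F:6])-c1cnnc2n(CC)cnc12`. The step is a turn around the bond that joins two aromatic rings, through the flat form. The ethyl sulfone sits opposite C8 across its ring, and the fused heteroaryl group sits opposite C1 across the other ring. Next to the axis, C1 bears a fluorine, C9 bears a hydrogen, C2 bears an ether oxygen and C7 bears a hydrogen. At the transition state C2 faces C9 and C7 faces C1. This is the turn the rest of the note follows, from one minimum to the next. The structures and energies stem from the neural network potential OrbMol v2.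

Working from the drawing alone, the forecaster judged this the kinder of the two ways through, because the fluorine and the ethoxy oxygen lay on opposite sides and each met only a hydrogen. The forecaster started from plain biphenyl, whose passage is held back by pairs of hydrogens, and reasoned that swapping one hydrogen in each pair for a small electronegative atom tightened both contacts and added somewhat to the cost. Splaying of the ring angles was taken to relieve part of that. The electron-poor rings, pulled on by the sulfone and the heteroaryl group, made H9 and H7 acidic, and the forecaster counted some electrostatic attraction at both contacts as a further softening. The ethyl of the ethoxy group could point away from the bond and add little, and the sharing of electrons across the bond helped the flat form a little. The forecast was therefore a modest barrier and a resting twist somewhat beyond that of biphenyl.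

Now for what the calculation gave. The measure is gas-phase electronic energy, from the starting minimum. The path climbs to a saddle point 7.2 kcal/mol above the start. A single initial conformer stands behind the barrier. The guess for the barrier, 3.5 kcal/mol, turned out 3.7 kcal/mol too low. The end minus the start is 0.2 kcal/mol, too little to call one the lower. Read the geometry next, point by point. The twist about C8-C10 is about 50° before the turn, 1° at the transition state and about 55° after the turn. For the twist at the start the guess, 50°, equals what was computed. At the saddle point the dihedral angle C2-C8-C10-C1 comes to -179°. The forecast watched both contacts, and here they are. Where C2 passes C9, O4···H9 closes to 1.94 Å at the transition state, and where C7 passes C1, H7···F6 closes to 1.94 Å at the saddle. Then come the bond itself and the angle beside it. At the transition state C8-C10 is 1.50 Å; it is 1.48 Å before the turn and 1.48 Å after the turn. Before the turn the angle C8-C10-C1 is 122°, at the transition state 124°, after the turn 121°. Keep in mind what stands behind these values. The potential imitates ωB97M-V with def2-TZVPD. One limit remains for anyone who reuses this barrier on a redrawn analogue. The passage with C2 facing C1 was not computed.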